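The bonds to be made and broken are read from the reaction as drawn: `C[C:8](C)(C1CCCC1)[C:3](=O)[N:7]=[N+:9]=[N-:6]>>C[C:8](C)(C1CCCC1)[N:7]=[C:3]=O.[N:9]#[N:6]`. As drawn, from left to right, this step is a Curtius rearrangement. C8-N7 forms. C8-C3 breaks, and N7-N9 breaks as well. The left side holds one molecule, the acyl azide `C[C:8](C)([C:3](=O)[N:7]=[N+:9]=[N-:6])C1CCCC1`. In it, C3 is the carbonyl carbon, bonded to its oxygen, to C8 and to N7. The azide chain runs from N7 through N9 to N6, with a formal positive charge on N9 and a formal negative charge on N6. C8 carries two methyl groups and a cyclopentyl group, and its fourth bond on the left goes to C3. The right side holds two molecules, the isocyanate `C[C:8](C)([N:7]=[C:3]=O)C1CCCC1` and dinitrogen `[N:9]#[N:6]`. In the isocyanate, N7 is bonded to C8 and to C3, and C3-N7 rises to a double bond. C3 now carries two double bonds, one to N7 and one to its oxygen. Dinitrogen consists of N9 and N6, with no formal charge on either atom; N9-N6 is drawn double in the azide and triple in this product.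

A reaction energy is the difference between the separate, relaxed molecules of the two sides; electronic energies in the gas phase are used throughout; the geometries come from B3LYP-D3(BJ)/def2-SVP and stay the same at both levels. At B3LYP-D3(BJ)/def2-SVP this step's reaction energy is -47.6 kcal/mol; at ωB97M-V/def2-TZVP it is -57.3 kcal/mol; that is a shift of -9.7 kcal/mol. Over 224 counted steps of this class, the shift has its median at -9.1 kcal/mol; -9.6 kcal/mol to -8.6 kcal/mol holds eight of ten; this step, one of those counted, lies under that span. As to a further step of the class, the estimate of the reaction energy at ωB97M-V/def2-TZVP is the value at B3LYP-D3(BJ)/def2-SVP less 9.1 kcal/mol, with a margin of 0.5 kcal/mol, that span's farthest reach from its median; such a margin covers the move from one level to the other and says nothing of the error left at the second. On this step: -47.6 kcal/mol less 9.1 kcal/mol gives -56.7 kcal/mol, against -57.3 kcal/mol at ωB97M-V/def2-TZVP; the difference, 0.6 kcal/mol, is outside the margin.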